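`COc1ccc(C[C:4]#[CH:3])cc1.C[S:1][OH:6]`

The alkyne partner ends in C3, which carries one hydrogen, and its inner carbon C4 carries a methylene group. That methylene group links C4 to a benzene ring, and the ring bears a methoxy group opposite the link. In the other partner, S1 carries a methyl group and O6, and O6 carries H6.

Drawn in full, the reaction is `COc1ccc(C[C:4]#[CH:3])cc1.C[S:1][OH:6]>>COc1ccc(C[C:4](=[CH2:3])[S@@:1](C)=[O:6])cc1`. As drawn, from left to right, this step is a syn addition of a sulfenic acid to an alkyne over five centres, giving the vinyl sulfoxide.

On the right of the arrow, S1 sits on C4 with its methyl group and O6 still attached, and the former H6 sits on C3, which keeps its own hydrogen. Two bonds form, C3-H6 and C4-S1, and one breaks, O6-H6. C3-C4 is drawn triple on the left and double on the right, and S1-O6 goes from single to double.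

The path is followed from here on, from the reactant end onward. Energies are given in electronic energy at B3LYP-D3(BJ)/def2-SVP in the gas phase and a barrier is counted from the complex of the two partners, unless something else is named. By bond order is meant the Wiberg bond order in the IAO basis, by charge the IAO charge. The three bonds to read are C3-H6, C4-S1 and O6-H6. Once 3% of the stretch of the path in which the bonds change lies behind, the electronic energy at B3LYP-D3(BJ)/def2-SVP in the gas phase has come to 5.5 kcal/mol above the complex of the two partners; C3-H6 measures 1.89 Å (bond order 0.07), C4-S1 measures 2.81 Å (0.07), O6-H6 measures 0.99 Å (0.79).

Where on the stretch does the transition state lie? The transition state comes at 51% of the stretch of the path in which the bonds change. And how does that place look when judged by the bonds themselves? Early or late is judged here by the bond orders: on average the three forming and breaking bonds have come 40% of their way at the transition state (early under 40%, late over 60%), which makes it central; the place on the way, in per cent of the stretch, is a second measure.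

How high is this transition state? The climb to it comes out as a 14.9 kcal/mol barrier above the complex of the two partners, in electronic energy at B3LYP-D3(BJ)/def2-SVP in the gas phase. Beside it stands an 18.6 kcal/mol barrier above the complex of the two partners, in electronic energy at ωB97M-V/def2-TZVP//B3LYP-D3(BJ)/def2-SVP in the gas phase.

The path runs in one stage. Do O6-H6 and C3-H6 change together, or does one go ahead of the other? Along the path O6-H6 and C3-H6 change together. How do O6-H6 and C3-H6 stand against each other at the transition state? O6-H6 and C3-H6 are about equally far along at the transition state. And at which point of the stretch is C4-S1 half changed? C4-S1 is half changed at 53% of the stretch of the path in which the bonds change.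

Now C3-H6, C4-S1 and O6-H6 once more, with H6 and S1 in view on the carbons C3 and C4. Once 99% of the stretch of the path in which the bonds change lies behind, the electronic energy at B3LYP-D3(BJ)/def2-SVP in the gas phase has come to 11.3 kcal/mol below the complex of the two partners; C3-H6 measures 1.10 Å (bond order 0.89), C4-S1 measures 2.00 Å (0.76), O6-H6 measures 1.97 Å (0.05).

The point at 99% of that stretch is not the path's end: its energy stands 5.6 kcal/mol above the minimum at the product end of the path. The step has a reaction energy that comes to -16.9 kcal/mol between the minima at the two ends of the path, in electronic energy at B3LYP-D3(BJ)/def2-SVP in the gas phase.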